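In `CC(=O)N[C:5](/[CH:2]=[CH:8]\[CH:9]=[CH2:4])=[CH2:7]>>CC(=O)N[C:5]1=[CH:2][CH:8]=[CH:9][CH2:4][CH2:7]1` one bond has to be made, C4-C7, and none has to be broken outright: five other bonds among the labelled carbons change their order. The step drawn here, read from left to right, is a 6 pi electrocyclic ring closure.

The reactant is an open chain of six carbons, running C7, C5, C2, C8, C9 and C4 along the chain. Three double bonds are drawn in it: C5-C7, C8-C2 and C4-C9. The single bonds C2-C5 and C9-C8 link these three. C7 and C4 are the two methylene ends of the chain, each with two hydrogens, and C2, C8 and C9 carry one hydrogen each. C5 carries no hydrogen: its third neighbour is the nitrogen of an amide group, and that nitrogen bears one hydrogen and an acetyl group. This amide group is the one substituent on the chain, and it stands on an inner carbon, next to the C7 end. C5 and C9 are drawn cis across C8-C2. The amide nitrogen and its acetyl group are drawn identically on both sides of the arrow.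

C4-C7 forms as a new single bond between the two methylene ends. C4-C9 drops to a single bond, as do C8-C2 and C5-C7. C9-C8 rises to a double bond, and so does C2-C5. The product, `CC(=O)N[C:5]1=[CH:2][CH:8]=[CH:9][CH2:4][CH2:7]1`, holds a new six-membered ring with two ring double bonds; C5 now bears the amide nitrogen on one of them, and C4 and C7 are ring methylene carbons bonded to each other.

Gas phase, electronic energies, barriers from the reactant at its lowest located minimum; the geometries come from B3LYP-D3(BJ)/def2-SVP. Between B3LYP/def2-SVP and B3LYP-D3(BJ)/def2-SVP this step's barrier moves by -1.2 kcal/mol: from 26.2 kcal/mol to 25.0 kcal/mol. That move has a median of -1.5 kcal/mol in its class (171 steps computed alike) and runs from -3.3 kcal/mol to -1.0 kcal/mol in eight of ten: this step lies inside that span. In eight of ten or more of these steps the class's median, added to the barrier at B3LYP/def2-SVP, gave the barrier at B3LYP-D3(BJ)/def2-SVP to within 1.8 kcal/mol: on a next step of the class computed alike allow for that much. Tried on this step: 24.7 kcal/mol expected, 25.0 kcal/mol found at B3LYP-D3(BJ)/def2-SVP: off by 0.3 kcal/mol, inside the allowance.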